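`O=C[CH2:7][CH2:3][CH3:2]`

What happens to butanal in this step, and how high is its barrier?

Start with the drawing, where the aldehyde group sits on C7 and the methyl carbon C2 ends the chain: `O=C[CH2:7][CH2:3][CH3:2]>>[CH4:2].O=C[CH:7]=[CH2:3]`. In this step, as in every member of its class, a carbon-hydrogen bond forms, a carbon-carbon bond breaks, a carbon-hydrogen bond breaks and a carbon-carbon single bond becomes a double bond; the members are steps that start from one molecule, all from two public data sets and recomputed here. In the steps of one class the same bonds change and the same ones share an atom; the members have at most 10 non-hydrogen atoms.

Here is how those changes fall on the atoms of butanal. The reactant is a straight chain of four carbons: the aldehyde carbon, then C7, C3 and C2. The one double bond in the molecule is the carbon-oxygen bond of the aldehyde group, and every bond along the rest of the chain is single. C7 stands next to the aldehyde group and carries two hydrogens, one of them H7. C3 is a methylene group bonded to C7 and C2. C2 is the terminal methyl carbon, with three hydrogens. The C7-H7 bond breaks and the C2-H7 bond forms, so H7 passes from C7 to C2. The C2-C3 bond breaks, and C3-C7 rises to a double bond. At the saddle point, C2, C3, C7 and H7 make up a ring of four atoms. One product is methane, in which C2 now bears four hydrogens, the former H7 among them. The other is propenal, whose new C3-C7 double bond joins a methylene end at C3 to C7, which bears the aldehyde group and one hydrogen.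

The two barriers told here count from the minimum at the reactant end of the path; in this class one molecule passes through the saddle point; all at B3LYP-D3(BJ)/def2-SVP in the gas phase, the geometries and harmonic frequencies too. The energy that vibrations keep at absolute zero, the zero-point energy, differs between starting point and saddle point: that difference is added to the electronic barrier. This step's barrier: 96.3 kcal/mol in electronic energy, 91.8 kcal/mol with zero-point energy; the correction is -4.5 kcal/mol. Counted over 270 of the class's steps, the correction has a median of -3.7 kcal/mol; the middle four fifths reach from -5.7 kcal/mol to -2.9 kcal/mol; the step told here lies inside that range. An estimate for a further step of the class: its electronic barrier with 3.7 kcal/mol taken off, give or take 2.0 kcal/mol; at least four counted steps in five bear that out. Tried on this step: 96.3 kcal/mol with 3.7 kcal/mol taken off comes to 92.6 kcal/mol; the calculation gives 91.8 kcal/mol: 0.8 kcal/mol off, inside the margin.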